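`CC(=O)O[C:9]1=[C:8](C)[CH2:5][O:1][C:3](=O)[CH2:2]1>>CC(=O)O[C:9]([C:8](C)=[CH2:5])=[CH2:2].O=[C:3]=[O:1]`

`C[Si](C)(C)O[C:9]1=[C:8](C)[CH2:5][O:1][C:3](=O)[CH2:2]1>>C[Si](C)(C)O[C:9]([C:8](C)=[CH2:5])=[CH2:2].O=[C:3]=[O:1]`

The pair shown is made of two reactions of a single class: from left to right as drawn, a retro-hetero-Diels-Alder loss of carbon dioxide from a 3,6-dihydro-2-pyranone to a diene each time.

The acetoxy member and the trimethylsiloxy member start from the same kind of ring: six-membered, with one ring oxygen, a ring carbonyl and one carbon-carbon double bond. Each ends as two separate molecules, carbon dioxide and an open-chain diene. Walk round the ring and you meet C9, C8, C5, O1, C3 and C2, then C9 again, with the ring double bond between C9 and C8. In both reactions, C2-C3 and C5-O1 are gone on the right-hand side. C2-C9 rises to a double bond, and so does C8-C5. O1-C3 rises to a double bond, which gives carbon dioxide. C9-C8 drops to a single bond. The diene therefore runs C2, C9, C8, C5, with a methylene end at C2 and another at C5. One group differs between the two reactions, and it is bonded to C9 through oxygen: an acetoxy group in the acetoxy member, a trimethylsiloxy group in the trimethylsiloxy member. On the left-hand side that group sits on a ring carbon of the double bond. On the right-hand side it sits on the same atom, now an inner carbon of the diene. On both sides, then, it stands directly on an atom whose bonds change.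

Lower means more negative or less positive, and a lower member is named only where the two differ by more than 1.0 kcal/mol; what is compared throughout is the reaction energy at B3LYP-D3(BJ)/def2-SVP in the gas phase; a reaction energy is, for both members, the difference between the separate, relaxed molecules of the two sides, left-hand side subtracted from right-hand side; structures are not part of the comparison: reactants and products are those of B3LYP-D3(BJ)/def2-SVP, and so are the harmonic frequencies; in the free energies the temperature is 298.15 K and each molecule is an ideal gas at 1 atm; two product molecules have more free motion than the one reactant had, and only the free energy counts that gain of entropy.

In electronic energy, 4.3 kcal/mol is computed as the reaction energy of the acetoxy member, 3.0 kcal/mol as that of the trimethylsiloxy member: a difference of 1.3 kcal/mol, and the trimethylsiloxy member lies lower.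

Taken in free energy, the reaction energy is -9.9 kcal/mol in the acetoxy member's case and -10.9 kcal/mol in the trimethylsiloxy member's: a difference of 1.0 kcal/mol, too close to call.

On paper, the trimethylsiloxy member's reaction forwards and the acetoxy member's backwards add up to an exchange, whose energy is the trimethylsiloxy member's reaction energy less the acetoxy member's.

Between electronic energy and free energy the shifts in reaction energy are -14.2 kcal/mol for the acetoxy member, -13.9 kcal/mol for the trimethylsiloxy member; the difference was -1.3 kcal/mol and becomes -1.0 kcal/mol: a change of 0.3 kcal/mol.

In this class, where 300 pairs of 247 reactions are counted, a reaction energy shifts by 14.4 kcal/mol in the median, a difference by 0.5 kcal/mol (sizes only); eight in ten differences change by 1.2 kcal/mol at most; of 215 pairs with a lower member in electronic energy, that member is still the lower in free energy in 176, the other one in 1, and the call is too close in 38; that count includes this pair.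

On a further pair from this class, take the difference in free energy to be its value in electronic energy: within 1.2 kcal/mol of that value eight times out of ten; the lower member stays the lower in 176 of 215 pairs that can be ranked; the 0.5 kcal/mol of a difference compares with 14.4 kcal/mol for a reaction energy on its own: at least double; what is measured is the change of the kind of energy, not the error of the harmonic treatment.

This pair: a change of 0.3 kcal/mol in the difference, within the 1.2 kcal/mol that covers eight pairs in ten; in electronic energy the lower reaction energy belongs to the trimethylsiloxy member; in free energy the call is too close.

How often such an estimate holds was counted on some computed cases of the class; for further cases it may hold less often.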